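Start with the two molecules as drawn: `O=[C:5]=[CH:4]Cl` and `FC(F)C[CH:9]=[O:2]`. What sits on the reacting atoms? In the first, C4 carries a chlorine and a hydrogen and is doubly bonded to C5, which also holds a doubly bonded oxygen. In the second, an aldehyde, C9 carries a hydrogen and a difluoroethyl group and is doubly bonded to O2. The two fluorines stand on the carbon two bonds away from C9.

Here is the step you need to follow: `O=[C:5]=[CH:4]Cl.FC(F)C[CH:9]=[O:2]>>O=[C:5]1[C@H:4](Cl)[C@H:9](CC(F)F)[O:2]1`. The step drawn here, read from left to right, is a [2+2] cycloaddition of a ketene with a carbonyl compound to a beta-lactone. You can read the changes straight off the drawing. C4-C9 and C5-O2 are new bonds, C4-C5 drops to a single bond, and C9-O2 drops to a single bond. The product as drawn holds a four-membered ring.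

How high should the climb be? The forecaster reasoned that the chlorine on C4 would make C5 more electrophilic and lower the barrier against a ketene without it. The forecaster reasoned that the difluoroethyl group would make C9 more electrophilic and O2 a weaker donor. The forecaster expected these effects to cancel, so that the aldehyde would behave like an ordinary one. The forecaster argued that two pi systems would still have to reorganise in a demanding approach.

And the overall energy change? The forecaster reasoned that two pi bonds would be traded for two sigma bonds. The forecaster reasoned that a high-energy ketene would make the step clearly downhill. The forecaster expected the four-membered ring to take back part of that gain.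

Now turn to the calculation. What follows is electronic energy at ωB97M-V/def2-TZVP on geometries from B3LYP-D3(BJ)/def2-SVP in the gas phase wherever nothing else is named, with each barrier counted from the separated molecules. The climb comes out as a barrier in electronic energy above the separated molecules at ωB97M-V/def2-TZVP//B3LYP-D3(BJ)/def2-SVP in the gas phase that comes to 24.3 kcal/mol. The blind forecast of 33.0 kcal/mol for the barrier in electronic energy above the separated molecules at ωB97M-V/def2-TZVP//B3LYP-D3(BJ)/def2-SVP in the gas phase came out 8.7 kcal/mol too high.

Is that the only number you can call the barrier? Bring in the zero-point vibrations and you have a barrier in electronic energy with zero-point energy above the separated molecules at ωB97M-V/def2-TZVP//B3LYP-D3(BJ)/def2-SVP in the gas phase that comes to 26.0 kcal/mol. Next, the thermal corrections give a barrier in enthalpy above the separated molecules at ωB97M-V/def2-TZVP//B3LYP-D3(BJ)/def2-SVP in the gas phase that comes to 25.1 kcal/mol. What about the free energy? The harmonic treatment gives a barrier in free energy (harmonic, 1 atm) above the separated molecules at ωB97M-V/def2-TZVP//B3LYP-D3(BJ)/def2-SVP in the gas phase that comes to 39.0 kcal/mol. Handling the low modes separately gives a barrier in free energy (low modes after Grimme, 1 atm) above the separated molecules at ωB97M-V/def2-TZVP//B3LYP-D3(BJ)/def2-SVP in the gas phase that comes to 39.6 kcal/mol.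

One choice remains. The standard state for dissolved molecules fixes the concentration of each species, in place of a fixed pressure. On that footing you have a barrier in free energy (harmonic, 1 M) above the separated molecules at ωB97M-V/def2-TZVP//B3LYP-D3(BJ)/def2-SVP in the gas phase that comes to 37.1 kcal/mol. With the low modes handled separately, you have a barrier in free energy (low modes after Grimme, 1 M) above the separated molecules at ωB97M-V/def2-TZVP//B3LYP-D3(BJ)/def2-SVP in the gas phase that comes to 37.7 kcal/mol.

Where does the step lead? The calculation gives a reaction energy in electronic energy between the minima at the two ends of the path at ωB97M-V/def2-TZVP//B3LYP-D3(BJ)/def2-SVP in the gas phase that comes to -32.0 kcal/mol. Beside it stands a reaction energy in electronic energy between the minima at the two ends of the path at B3LYP-D3(BJ)/def2-SVP in the gas phase that comes to -30.2 kcal/mol. A third figure is a reaction energy in electronic energy between the separate, relaxed molecules of the two sides at ωB97M-V/def2-TZVP//B3LYP-D3(BJ)/def2-SVP in the gas phase that comes to -39.1 kcal/mol. The blind forecast of -23.0 kcal/mol for the reaction energy in electronic energy between the separate, relaxed molecules of the two sides at ωB97M-V/def2-TZVP//B3LYP-D3(BJ)/def2-SVP in the gas phase came out 16.1 kcal/mol too high.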